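`COCc1ccc([CH2:5][c:7]2[n:6][o:8][c:9](=O)[o:3]2)cc1`

The methylene carbon C5 stands between a benzene ring and C7 of a dioxazolone ring in `COCc1ccc([CH2:5][c:7]2[n:6][o:8][c:9](=O)[o:3]2)cc1>>COCc1ccc([CH2:5][N:6]=[C:7]=[O:3])cc1.O=[C:9]=[O:8]`. On the benzene ring, a methoxymethyl group sits para to C5. As drawn, from left to right, this step is a loss of carbon dioxide from a dioxazolone to an isocyanate (the Lossen type).

What makes up the dioxazolone ring? It has five members: C7, N6, O8, C9 and O3. C7 bears C5 as its substituent and is bonded to N6 and O3. N6 is bonded to O8, O8 to C9, and C9 to O3. C9 also carries an exocyclic carbonyl oxygen, and N6 carries no substituent. C5 bears two hydrogens.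

Which bonds break? Three do: C5-C7 breaks, N6-O8 breaks and C9-O3 breaks. N6-O8 and C9-O3 both lie in the ring, while C5-C7 links the ring to the methylene carbon.

Which bond forms? One does: C5-N6 forms. In the reactant, N6 is no direct neighbour of C5; C7 stands between them.

Which bonds change their order? C7-O3 rises to a double bond, and O8-C9 rises to a double bond.

What stands on the right of the arrow? Two molecules do. In the isocyanate `COCc1ccc([CH2:5][N:6]=[C:7]=[O:3])cc1`, C5 now bears N6, and C7 stands between N6 and O3 with no carbon substituent. In carbon dioxide, `O=[C:9]=[O:8]`, C9 stands between O8 and its carbonyl oxygen. The benzene ring and the methoxymethyl group are drawn alike on both sides.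

In this class one molecule passes through the saddle point; level, geometries and harmonic frequencies: B3LYP-D3(BJ)/def2-SVP, gas phase; both barriers count from the reactant at its lowest located minimum. The energy that vibrations keep at absolute zero, the zero-point energy, differs between starting point and saddle point: that difference is added. This reaction's barrier: 37.4 kcal/mol in electronic energy, 34.2 kcal/mol with zero-point energy; the correction is -3.2 kcal/mol. 233 reactions of the class are counted: their median correction is -3.2 kcal/mol, and four of five run from -3.3 kcal/mol to -3.0 kcal/mol. What to try on a further reaction of the class: take off 3.2 kcal/mol, allow a margin of 0.2 kcal/mol; at least four cases in five stayed inside that. Here: 34.2 kcal/mol with the median correction, 34.2 kcal/mol by the calculation: 0.0 kcal/mol apart, inside the margin.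

How often such an estimate holds was counted on some computed cases of the class; for further cases it may hold less often.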